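`C[C:7](=O)[CH:3](C)/[N:2]=[C:5](/C)O`

Two bonds at C7 are at stake: C5-C7 has to form and C3-C7 has to break, in the reaction `C[C:7](=O)[CH:3](C)/[N:2]=[C:5](/C)O>>C[C:7](=O)[C:5](C)(O)/[N:2]=[CH:3]\C`. The bonds that change in this step: a carbon-carbon bond forms, a carbon-carbon bond breaks, a carbon-nitrogen single bond becomes a double bond and a carbon-nitrogen double bond becomes a single bond; the members of its class, steps that start from one molecule, drawn from two public data sets and recomputed here, share this pattern. Of a structure only the changing bonds, and which of them have an atom in common, decide on membership; 10 non-hydrogen atoms is the largest member's size.

What is the starting molecule? It is a single open chain. C7 is a carbonyl carbon that carries a doubly bonded oxygen and a methyl group, which makes it the centre of an acetyl group, and its remaining bond runs to C3.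

What sits at the other reacting atoms? C3 carries a hydrogen and a methyl group, and it is joined to C7 and N2. N2 has a single bond to C3 and a double bond to C5. C5 carries a methyl group and a hydroxyl group.

What happens along the nitrogen? N2-C3 rises to a double bond, and C5-N2 drops to a single bond.

What shape do the reacting atoms take on the way? At the saddle point C3, N2, C5 and C7 form a ring of four atoms.

What is new in the product? C5 now bears the acetyl group beside its methyl group, its hydroxyl group and N2, four single-bonded neighbours in all. C3 now bears its hydrogen, its methyl group and the double bond to N2.

The two barriers told here count from the minimum at the reactant end of the path; in this class one molecule passes through the saddle point; all at B3LYP-D3(BJ)/def2-SVP in the gas phase, the geometries and harmonic frequencies too. The energy that vibrations keep at absolute zero, the zero-point energy, differs between starting point and saddle point: that difference is added to the electronic barrier. For this step the calculation gives 74.6 kcal/mol in electronic energy and 71.7 kcal/mol with zero-point energy: its correction is -2.9 kcal/mol. 139 of this class's steps give a median correction of -2.6 kcal/mol; their middle four fifths span -3.7 kcal/mol to -1.7 kcal/mol; the step told here lies inside that range. An estimate for a further step of the class: its electronic barrier with 2.6 kcal/mol taken off, give or take 1.1 kcal/mol; at least four counted steps in five bear that out. On this step the rule predicts 72.0 kcal/mol, the calculation finds 71.7 kcal/mol, 0.3 kcal/mol away, inside the margin.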